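Notes to self on a pair of rearrangements that differ in one group only. Read the drawings before anything else. The hydroxy member is `N[C:5](N)=[CH:9]C[O:1][C:7](=O)O>>N[C:5](N)([C:7](=O)O)[C@H:9]1C[O:1]1` and the hydrogen member is `N[C:5](N)=[CH:9]C[O:1][CH:7]=O>>N[C:5](N)([CH:7]=O)[C@H:9]1C[O:1]1`. In both reactants C5 carries two amino groups and is double-bonded to C9. A methylene group joins C9 to O1, and O1 is bonded to the carbonyl carbon C7. The one change sits directly on C7, an atom that gives up one bond and takes on another: a hydroxy group in one member, a hydrogen in the other.

From reactant to product, C7-O1 breaks, C5-C7 forms, and C9-O1 forms, which closes the three-membered ring of the product. C5-C9 drops to a single bond. The four reacting atoms C5, C9, O1 and C7 make up a ring at the transition state.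

What would one expect from the structures alone? The forecaster reasoned that a hydroxy group on C7 donates a lone pair into the carbonyl and stabilises that reactant. It reasoned that the same donation should make C7 a poorer target for C5. The forecaster thought that this stabilisation would be given up as C7 goes tetrahedral, so that it would be paid back as barrier. Any support of the hydroxy group for a departing O1 was expected to count for little. The forecaster concluded that the hydrogen member should have the lower barrier, by a small gap.

Now the energies, with the conventions written down once: the level is B3LYP-D3/TZVP in the gas phase and the energies are given in electronic energy, unless something else is named; a barrier is counted from the reactant as the data set optimised it on its own. The energies are the RGD1 data set's own, at B3LYP-D3/TZVP; the set assigned each saddle point to its reaction with a trained classifier and reports no path followed from any of them at a DFT level; bond orders and charges are ours, at B3LYP-D3(BJ)/def2-SVP on the data set's geometries. The calculation gives this for the pair: the barrier in electronic energy at B3LYP-D3/TZVP in the gas phase (above the reactant as the data set optimised it on its own) of the hydroxy member lies 5.4 kcal/mol above that of the hydrogen member. On which member: the blind forecast that the hydrogen member would have the lower barrier holds: the barrier in electronic energy at B3LYP-D3/TZVP in the gas phase (above the reactant as the data set optimised it on its own) for the hydrogen member, 83.4 kcal/mol, is lower than that for the hydroxy member, 88.8 kcal/mol. On the size of the gap: the blind forecast of 3.0 kcal/mol for the gap by which the hydrogen member would lie below the other, both barriers taken in electronic energy at B3LYP-D3/TZVP in the gas phase (above the reactant as the data set optimised it on its own), came out 2.4 kcal/mol too small.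

Next, the two transition states, bond by bond. For the shares of change, by bond order is meant the Wiberg bond order in the IAO basis, at B3LYP-D3(BJ)/def2-SVP on the data set's geometries. The varied group stands on C7, and the bond that C7 gives up comes up for inspection here. For that bond the calculation gives that the share of its change in bond order that C7-O1 has made at the transition state of the hydroxy member, 55%, is smaller than that at the transition state of the hydrogen member, 64%. For the new carbon-carbon bond at the same atom, the calculation gives that the share of its change in bond order that C5-C7 has made at the transition state of the hydrogen member, 57%, and the share of its change in bond order that C7-C5 has made at the transition state of the hydroxy member, 59%, are about the same. Its length: C5-C7 at the transition state of the hydrogen member, 1.84 Å, and C7-C5 at the transition state of the hydroxy member, 1.84 Å, are about the same. The ring-closing bond lies one atom away from the change, and there the share of its change in bond order that C9-O1 has made at the transition state of the hydrogen member, 38%, and that at the transition state of the hydroxy member, 38%, are about the same. In length, C9-O1 at the transition state of the hydrogen member, 1.97 Å, is longer than that bond at the transition state of the hydroxy member, 1.93 Å.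

Within each member: at the transition state of the hydroxy member, C9-O1 is less advanced than C7-C5, and at the transition state of the hydrogen member, C5-C7 is further along than C9-O1. In the hydrogen member also, C7-O1 is further along than C9-O1 at the transition state of the hydrogen member. On position, the transition state is central in both members. For the two sides of the step, the calculation gives that the reaction energy in electronic energy at B3LYP-D3/TZVP in the gas phase (between the molecules of the two sides, each as the data set optimised it on its own) for the hydroxy member, 31.5 kcal/mol, is lower than that for the hydrogen member, 39.6 kcal/mol.

That leaves the length of the breaking bond, where C7-O1 at the transition state of the hydrogen member, 1.92 Å, is longer than that bond at the transition state of the hydroxy member, 1.76 Å. Which C7-O1 distance goes with which barrier?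

In this pair the lower barrier in electronic energy at B3LYP-D3/TZVP in the gas phase goes with the longer C7-O1 distance at the transition state.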